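Let us start with what is drawn. The reactant is `C[C:5](=C(N)N)[C:9]#[CH:6]`. C5 carries a methyl group, it is double-bonded to a carbon that bears two amino groups, and it is singly bonded to C9. C9 is the inner carbon of a triple bond whose outer end, C6, carries the only hydrogen of the alkyne. In the product, `C[C@@:5]1(C(N)=[NH2+])[CH:6]=[C-:9]1`, C5-C6 forms. C5, C9 and C6 are then joined in a ring of three atoms. In the same drawing C9-C6 drops to a double bond, C9 carries a formal negative charge, the bond from C5 to the carbon with the two nitrogens drops to a single bond, and that carbon is drawn with a double bond to a positively charged nitrogen. The transition state has the same three reacting atoms in its ring.

What would one expect from the drawings alone? The forecaster reasoned that a small unsaturated ring with separated charges and no surrounding medium should lie very high above the reactant. It expected the barrier to be very high too, sitting only somewhat above the product. The forecaster argued that such a climb should put the transition state close to the product end, with the ring bond already close to its final length. The forecaster reasoned that only one bond forms and that the shifts of the electron pairs should be coupled to that one motion, so it expected a path without a second event.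

Now we walk the path. A word on conventions: energies are given in electronic energy at B3LYP-D3(BJ)/def2-SVP in the gas phase, unless something else is named, and a barrier is counted from the minimum at the reactant end of the path. Also, the bond orders are of Wiberg's kind, in the IAO basis.

Where does the transition state lie? We watch the distance between C5 and the alkyne's outer carbon, and the calculation gives that at 32% of the stretch of the path in which the bonds change the electronic energy at B3LYP-D3(BJ)/def2-SVP in the gas phase is 58.2 kcal/mol above the minimum at the reactant end of the path, with C5-C6 at 2.01 Å (bond order 0.33). On its position: the blind forecast that the transition state would be late does not hold: judged by how far the bond changes have come, the transition state is early.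

How high is the top? For the path's own level the calculation gives a barrier of 58.2 kcal/mol in electronic energy above the minimum at the reactant end of the path at B3LYP-D3(BJ)/def2-SVP in the gas phase. Right beside it we write the second level on the same geometries, which gives a barrier of 55.5 kcal/mol in electronic energy above the minimum at the reactant end of the path at ωB97M-V/def2-TZVP//B3LYP-D3(BJ)/def2-SVP in the gas phase. On the height: the blind forecast of 58.0 kcal/mol for the barrier in electronic energy above the minimum at the reactant end of the path at B3LYP-D3(BJ)/def2-SVP in the gas phase came out 0.2 kcal/mol too low, which counts as a hit.

Beyond the top we keep our eyes on the same bond and on the energy beside it. Toward the product end the calculation gives that at 74% of the stretch of the path in which the bonds change the electronic energy at B3LYP-D3(BJ)/def2-SVP in the gas phase is 48.0 kcal/mol above the minimum at the reactant end of the path, with C5-C6 at 1.67 Å (bond order 0.70).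

What remains is the shape of the path, and here the blind forecast that the path would run in one stage holds: the path has a single stage.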